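`Cc1ccc(C(=O)NC2CC2)c[c:2]1[NH:6][C:1]([c:3]1sc(-c2ccc(C#N)cc2)c[cH:4]1)=[O:5]`

A benzene ring and a thiophene ring are joined through an amide, with N6 bonded to ring carbon C2 and carbonyl carbon C1 bonded to ring carbon C3. The benzene ring carries a methyl group on the carbon beside C2 and, para to that methyl, a second amide ending in a cyclopropyl ring. The thiophene carries, on the other carbon next to its sulfur, a further benzene ring with a para nitrile.

`Cc1ccc(C(=O)NC2CC2)c[c:2]1[NH:6][C:1]([c:3]1sc(-c2ccc(C#N)cc2)c[cH:4]1)=[O:5]`

The moving part is C1-N6, with O5 on the carbon and H6 and C2 on the nitrogen. The motion is a rotation about the carbon-nitrogen bond of an N-aryl amide. In the form it leaves H6 stands on the side of O5, and in the form it reaches C2 does. The source of geometries and energies is the neural network potential OrbMol v2.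

The forecast began from the starting geometry: with H6 beside O5, the forecaster read C2 as lying on the thienyl side, with the aromatic rings crowded face to face, and judged that the motion ran downhill toward the usual secondary amide. That end form gained relief from the ring crowding and a better dipole arrangement, yet the forecaster weighed against this the ortho methyl group, which forced the aryl ring out of the amide plane at a cost the already twisted start form largely escaped. The barrier was taken as the price of breaking the link between the nitrogen lone pair and the carbonyl. The forecaster considered that link already weakened, with the lone pair leaking into the aryl ring and the carbonyl drawing on the electron-rich thienyl ring. At the saddle point the freed lone pair was thought to keep its interaction with the aryl ring, while the polar ground state of the isolated molecule gained no extra stabilisation. The forecaster then pictured C1-N6 losing its partial double bond character and stretching at the saddle point.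

Only one of the two ways over the top was computed. The route found passes through a single saddle point between the forms described above. The scale is gas-phase electronic energy, and a barrier counts from the first minimum. The path has a 10.1 kcal/mol barrier. Only one starting conformer was followed. The end lies 1.5 kcal/mol below the start. The same saddle point gives a barrier of 11.6 kcal/mol for the way back.

Atom by atom, the path runs as follows. In the form it leaves C1-N6 is 1.37 Å, at the transition state 1.45 Å, in the form it reaches 1.37 Å. At the transition state the angle sum at N6 comes to about 340°; it is 358° in the form it leaves and 356° in the form it reaches. The torsion O5-C1-N6-H6 moves from about 5° through 72° at the transition state to about -160°. The torsion O5-C1-N6-C2 moves from about -160° through -59° at the transition state to about -5°. At the transition state both groups on N6 lean toward O5, one on each face of the carbonyl plane. A turn about C2-N6 comes with the motion. At the transition state C1-C3 comes to 1.46 Å; it is 1.49 Å in the form it leaves and 1.49 Å in the form it reaches. The tilt about C1-C3, counted from flat, moves from about 20° through about 5° at the transition state to about 10°. The potential was trained to reproduce ωB97M-V/def2-TZVPD results.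

The forecast can now be set beside these numbers. The forecast of -3.0 kcal/mol for end minus start was 1.5 kcal/mol too low. The guess for the barrier, 13.5 kcal/mol, lay 3.4 kcal/mol too high. The forecast of 1.43 Å for the axis at the saddle point was 0.02 Å too short.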